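`C[C:10]([CH3:7])=[CH:2][CH-:1][N+:4]#[C:8]c1ccc(F)cc1`

H7-C8 has to be made and H7-C7 has to be broken in `C[C:10]([CH3:7])=[CH:2][CH-:1][N+:4]#[C:8]c1ccc(F)cc1>>C[C:10](=[CH2:7])/[CH:2]=[CH:1]\[N:4]=[CH:8]\c1ccc(F)cc1`. The step drawn here, read from left to right, is a [1,6] shift of hydrogen from a methyl group, cis to the dipole on the far carbon of the vinyl group, to the nitrile carbon of a C-vinyl nitrile ylide, giving a 2-azatriene.

Take nothing on trust, and read the drawing atom by atom. C7 is the carbon of a methyl group on C10, and H7 is one of its three hydrogens. C10 carries a second methyl group and is joined by a double bond to C2. C2 is joined to C1, which bears a formal minus charge. C1 is joined to N4, which bears a formal plus charge and a triple bond to C8. C8 carries the fluorinated benzene ring and, on the left, no hydrogen at all. On the right, C8 holds the former H7, C7 is a methylene end, and neither formal charge remains. Count along the chain: C7, C10, C2, C1, N4, C8 make six atoms, and H7 has to go from one end of that chain to the other. Exactly one bond to hydrogen forms and exactly one breaks. C7-C10 rises to a double bond, C2-C1 rises to a double bond, C10-C2 drops to a single bond, and N4-C8 drops to a double bond. Yet a drawing shows two ends and nothing between them, and a sceptic wants the path itself.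

Any number needs its terms. Unless something else is named, an energy here is an electronic energy at B3LYP-D3(BJ)/def2-SVP in the gas phase and a barrier is counted from the minimum at the reactant end of the path. By bond order is meant the Wiberg bond order in the IAO basis, by charge the IAO charge.

The atom to watch is H7, bonded to C7 and bound for C8. Where does H7 stand relative to those two carbons? In the calculation, at 3% of the stretch of the path in which the bonds change, the electronic energy at B3LYP-D3(BJ)/def2-SVP in the gas phase is 4.4 kcal/mol above the minimum at the reactant end of the path, with H7-C8 at 2.10 Å (bond order 0.05), H7-C7 at 1.11 Å (0.89).

The place of the saddle point cannot be read off the drawing either. Where does the transition state lie? The transition state comes at 63% of the stretch of the path in which the bonds change. Along the path the bonds change in one stage.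

Does that saddle point count as early, central or late by the bond orders? Early or late is judged here by the bond orders: on average the two forming and breaking bonds have come 43% of their way at the transition state (early under 40%, late over 60%), which makes it central; the place on the way, in per cent of the stretch, is a second measure.

How high is the climb to it? The computed climb comes out as a barrier of 10.6 kcal/mol at B3LYP-D3(BJ)/def2-SVP in the gas phase, in electronic energy, above the minimum at the reactant end of the path. Beside it stands a barrier of 13.8 kcal/mol at ωB97M-V/def2-TZVP//B3LYP-D3(BJ)/def2-SVP in the gas phase, in electronic energy, above the minimum at the reactant end of the path.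

Past the transition state, where do H7-C8 and H7-C7 stand? On the computed path, at 96% of the stretch of the path in which the bonds change, the electronic energy at B3LYP-D3(BJ)/def2-SVP in the gas phase is 4.4 kcal/mol below the minimum at the reactant end of the path, with H7-C8 at 1.10 Å (bond order 0.86), H7-C7 at 1.96 Å (0.05). The point at 96% of that stretch is not the path's end: its energy stands 14.0 kcal/mol above the minimum at the product end of the path. The calculation gives a -18.4 kcal/mol reaction energy at B3LYP-D3(BJ)/def2-SVP in the gas phase, in electronic energy, between the minima at the two ends of the path.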